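Both reactions run on the same six atoms and change the same bonds. The methoxymethyl member is `COC[C@H:3]([CH:1]=[CH2:6])[S:5][C:8]#[N:7]>>COC/[CH:3]=[CH:1]/[CH2:6][N:7]=[C:8]=[S:5]`. The cyclopentyl member is `C1CCC([C@@H:3]([CH:1]=[CH2:6])[S:5][C:8]#[N:7])C1>>C1CCC(/[CH:3]=[CH:1]/[CH2:6][N:7]=[C:8]=[S:5])C1`.

In each reactant, C3 carries the sulfur S5, and S5 carries the cyano group, C8 and N7. C3 also carries the vinyl unit, C1 and C6. In the same step N7-C6 forms and S5-C3 breaks. C3-C1 rises to a double bond, C1-C6 drops to a single bond, N7-C8 drops from a triple to a double bond, and C8-S5 rises to a double bond. At the transition state the reacting atoms form a ring of six atoms: C3, C1, C6, N7, C8 and S5.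

What differs, then? Only the group on C3. The cyclopentyl group joins C3 through a carbon of a five-membered ring of carbons. The methoxymethyl group joins C3 through a methylene carbon that bears an oxygen. C3 is itself a reacting atom: it loses S5-C3. The change therefore sits directly on an atom that loses a bond, at one corner of the ring.

Three questions are open. How high is the barrier with each group? How far have the two bonds come at each saddle point? Where does each reaction end?

The barrier comes up for answer now. The setting, unless another is named: electronic energy, ωB97M-V/def2-TZVP//B3LYP-D3(BJ)/def2-SVP, the gas phase; a barrier is measured from the reactant at its lowest located minimum. In the calculation, going from the cyclopentyl member to the methoxymethyl member raises the barrier in electronic energy above the reactant at its lowest located minimum at ωB97M-V/def2-TZVP//B3LYP-D3(BJ)/def2-SVP in the gas phase by 2.9 kcal/mol, from 24.8 kcal/mol to 27.7 kcal/mol.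

Next come the two saddle points, beginning with S5-C3, the bond on the carbon that carries the changed group. Its partner is N7-C6, at the opposite side of the ring. Bond orders are Wiberg bond orders in the IAO basis, at B3LYP-D3(BJ)/def2-SVP. Which of these two bonds has moved further in each member? At the transition state of the methoxymethyl member, S5-C3 is further along than N7-C6, and at the transition state of the cyclopentyl member, S5-C3 is further along than N7-C6.

Do the lengths of these bonds and the evenness of their change set the two members apart? Side by side, the two members are about the same in the N7-C6 distance, the S5-C3 distance, the mean share of their change in bond order that the two forming and breaking bonds have made and the synchronicity, all at the transition state. And where on the path does each saddle point stand? For this pair, the transition state is central in both members.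

Now the end of the path. Each product has C6 bonded to N7, with N7, C8 and S5 in a row, and the new double bond between C3 and C1. Does the energy of the step set the two members apart? The reaction energy in electronic energy between the reactant and the product, each at its lowest located minimum at ωB97M-V/def2-TZVP//B3LYP-D3(BJ)/def2-SVP in the gas phase for the cyclopentyl member, -4.4 kcal/mol, and that for the methoxymethyl member, -4.2 kcal/mol, are about the same.

One more pair of barriers remains, taken on the optimised structures themselves: the barrier in electronic energy above the reactant at its lowest located minimum at B3LYP-D3(BJ)/def2-SVP in the gas phase for the methoxymethyl member, 18.6 kcal/mol, is higher than that for the cyclopentyl member, 16.3 kcal/mol.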